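A: Take the step as drawn: `O=C(NCc1ccccc1)[C@@]1(N2CCC2=O)c2c(cccc2)N(C[C:4]#[CH:9])C1=O.[N+:6](=[N-:7])=[N:5]c1ccc(cc1)OC>>C(N1C([C@@](C(=O)NCc2ccccc2)(c2ccccc21)N1C(=O)CC1)=O)[c:4]1[n:5](-c2ccc(OC)cc2)[n:6][n:7][cH:9]1`. The forecaster judged that the alkyne was not strongly activated.

B: In kind, the step is a cycloaddition of an azide to a terminal alkyne that gives the 1,5-triazole. What did the forecaster have to go on?

A: The forecaster had the drawings, the bonds that change, the method and the questions, but no number.

B: And its reading of the substituents?

A: The forecaster reasoned that the amide nitrogen on the propargylic carbon would withdraw only mildly. The alkyne should stay close to an ordinary alkyl acetylene. The para-methoxy group should make the azide slightly richer in electrons, and it should change the barrier little.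

B: Where would the cost of the climb come from?

A: The forecaster thought that the cost would come mainly from bending the azide and the alkyne. It expected a small addition from the attraction between the two large partners, since part of that contact should be lost at the transition state. It also expected a small penalty from the aryl ring coming close to the substituted alkyne carbon.

B: And the two bonds that form, C9-N7 and C4-N5?

A: The forecaster reasoned that N7 would meet an open terminal C9, so that C9-N7 should be the shorter of the two at the saddle point. It expected C4-N5 to be the longer, because the aryl group and the methylene substituent should hinder the approach of the two substituted centres.

B: Then to the calculation.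

A: The geometries and energies were obtained with a neural network potential, OrbMol v2. The potential imitates ωB97M-V/def2-TZVPD. Energies and geometries both carry a correction from a small network taught on like steps at the potential's target DFT level. The zero is the two partners' complex, with gas-phase electronic energy.

B: What is the barrier?

A: The calculation returns a barrier of 23.5 kcal/mol. The blind guess of 22.0 kcal/mol for the barrier came out 1.5 kcal/mol too low. The start is one located arrangement of the partners, in one conformer, which need not be the lowest.

B: And the energy of the whole step?

A: Here the step has a -69.2 kcal/mol reaction energy from start to end of the path.

B: What about the new ring in the product?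

A: The triazole ring carries C9-N7 of length 1.36 Å at the path's end and C4-N5 at 1.36 Å at the product end.

B: What of the bonding at the transition state?

A: Bond orders (Wiberg) and charges were computed with GFN2-xTB. The two forming bonds show a C9-N7 bond order of 0.29 at the transition state and a C4-N5 bond order of 0.23. The alkyne carbons show a C9-C4 bond order of 2.59, and the azide shows an N6-N7 bond order of 2.06.

B: And the distance for C9-N7?

A: The computed structure shows C9-N7 of length 2.09 Å in the transition structure. The forecast of 2.00 Å for C9-N7 turned out 0.09 Å too short.

B: And C4-N5?

A: The same structure has C4-N5 of length 2.18 Å at the saddle point. The forecast of 2.25 Å for C4-N5 proved 0.07 Å too long.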